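I start from the drawing: `C[C:7]#[N+:4][CH2-:1].C/[CH:5]=[CH:9]/C(F)(F)F>>C[C:7]1=[N:4][CH2:1][C@@H:5](C)[C@@H:9]1C(F)(F)F`. The forecaster thought of a three-atom dipole at once. It reasoned that the two ends of that dipole would add across the alkene double bond.

As drawn, from left to right, this step is a 1,3-dipolar cycloaddition of a nitrile ylide to an alkene. Partner A is `[CH2-:1][N+:4]#[C:7]C`, which bears C1, N4 and C7, and partner B is `C/[CH:5]=[CH:9]/C(F)(F)F`, which bears C5 and C9.

I read the drawing before anything else. C1 is the methylene end of partner A. N4 stands in the middle, and C7 carries a methyl group. In partner B, C5 carries a methyl group and C9 carries the trifluoromethyl group. Two bonds form, C1-C5 and C7-C9. The drawn product holds a five-membered ring.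

Now I follow the forecaster. The forecaster judged the dipole to be strongly electron rich, with a high-lying filled orbital concentrated on C1, but was probably mistaken about the site, since in a simple nitrile ylide that orbital is usually largest on the nitrile carbon, here C7. It reasoned that the trifluoromethyl group on C9 would pull electron density out of the double bond. It expected C5 to be the more electrophilic end. It concluded that C1 should attack C5 in the dominant interaction. The forecaster expected C1-C5 to be the shorter forming bond at the transition state. It expected C7-C9 to stay longer, because that pairing should be less favourable and the trifluoromethyl group on C9 should hinder close approach.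

The forecaster thought this dipole would be very reactive. It expected a small gap between the interacting orbitals. It expected a very exothermic step as well, since the charge separation in the dipole should be quenched. Both factors should point to a low barrier and an early transition state.

Now I turn to the calculation. Unless something else is named, barriers are counted from the separated molecules and given in electronic energy, in the gas phase, at ωB97M-V/def2-TZVP//B3LYP-D3(BJ)/def2-SVP.

I take the whole step to begin with. It comes with a reaction energy of -78.8 kcal/mol in electronic energy between the separate, relaxed molecules of the two sides at ωB97M-V/def2-TZVP//B3LYP-D3(BJ)/def2-SVP in the gas phase.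

Then the climb itself. The calculation gives a barrier that comes to 3.1 kcal/mol in electronic energy above the separated molecules at ωB97M-V/def2-TZVP//B3LYP-D3(BJ)/def2-SVP in the gas phase. The blind forecast of 6.0 kcal/mol for the barrier in electronic energy above the separated molecules at ωB97M-V/def2-TZVP//B3LYP-D3(BJ)/def2-SVP in the gas phase lies 2.9 kcal/mol over the calculated value.

Next I ask what each partner pays at the saddle point. Partner A carries an electronic distortion energy of partner A of 9.6 kcal/mol at B3LYP-D3(BJ)/def2-SVP in the gas phase. Partner B carries an electronic distortion energy of partner B of 5.7 kcal/mol at B3LYP-D3(BJ)/def2-SVP in the gas phase. Their contact brings an electronic interaction energy of -15.6 kcal/mol between the two distorted partners at the transition state at B3LYP-D3(BJ)/def2-SVP in the gas phase.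

I move to the geometry. The optimised structure has C7-C9 measuring 2.47 Å at the transition state. The forecast of 2.55 Å for C7-C9 is 0.08 Å longer than the calculated value and counts as a hit. The remaining forming bond shows C1-C5 measuring 2.50 Å. The forecast of 2.20 Å for C1-C5 is 0.30 Å shorter than the calculated value. At the other end of the path stand C7-C9 measuring 1.53 Å at the product end of the path and C1-C5 measuring 1.55 Å.

On to the orbitals of the separate partners. The gap from the HOMO of partner B to the LUMO of partner A at B3LYP-D3(BJ)/def2-SVP, 7.7 eV, is larger than the gap from the HOMO of partner A to the LUMO of partner B at B3LYP-D3(BJ)/def2-SVP, 4.8 eV.

I fix my terms before going on. Charges are IAO charges and bond orders are Wiberg bond orders in the IAO basis, at B3LYP-D3(BJ)/def2-SVP.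

Charge crosses between the partners. Partner A has given up 0.16 e of charge at the transition state, and partner B has taken up 0.16 e of charge at the transition state.

Now the bonds themselves. The bond order of C7-C9 at the transition state, 0.19, and that of C1-C5, 0.23, are about the same. Inside the partners I note a bond order of 1.65 for C9-C5 at the transition state and a bond order of 1.43 for C1-N4. C7-C9 has made 20% of its change in bond order, and C1-C5 has made 23% of its change in bond order. On average the two forming bonds stand at 21% of their change in bond order. I also note a synchronicity of 0.92 at the transition state. At the transition state, C1-C5 and C7-C9 are about equally far along, and along the path the bonds change in one stage.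

One question remains, the place of this saddle point on the path: the blind forecast that the transition state would be early holds: this is an early transition state.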